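`CN1C[C:1]1([CH3:8])[CH:9](N)[CH:5]=[O:3]`

Three bonds carry this step. O3-H8 forms, while C8-H8 breaks and C1-C9 breaks. The starting material is `CN1CC1(C)C(N)C=O`, written with labels as `CN1C[C:1]1([CH3:8])[CH:9](N)[CH:5]=[O:3]`. C1 is a ring carbon of the three-membered ring that also holds the methylated nitrogen. It bears a methyl group, C8, and the side chain that begins at C9. C9 holds the amino group and is joined to the aldehyde carbon C5, whose oxygen is O3.

Follow the atoms round. H8 leaves C8 and lands on O3. The link from the small ring to the side chain, C1-C9, is lost, so the molecule falls into two pieces. C1-C8 rises to a double bond, which gives `[CH2:8]=[C:1]1CN1C`, the three-membered ring kept and a methylene end now outside it. C5-C9 rises to a double bond and C5-O3 drops to a single bond, which gives `N/[CH:9]=[CH:5]/[OH:3]`, an enol with the amino group at its other alkene carbon. At the saddle point the reacting atoms O3, H8, C8, C1, C9 and C5 form a ring of six atoms.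

The saddle point and the minima on both sides of it were optimised at B3LYP-D3(BJ)/def2-SVP in the gas phase; the other two levels are single points on those structures. How high is the climb to this saddle point? What does each of the other levels make of it? What does the fragmentation cost from end to end?

A word on conventions: unless something else is named, an energy here is an electronic energy at B3LYP-D3(BJ)/def2-SVP in the gas phase, and a barrier is counted from the minimum at the reactant end of the path.

As for the climb, keeping the structures of the saddle point and of the minima on both sides as B3LYP-D3(BJ)/def2-SVP gave them, the barrier in electronic energy above the minimum at the reactant end of the path in the gas phase is 53.6 kcal/mol at B3LYP-D3(BJ)/def2-SVP, 58.7 kcal/mol at M06-2X/def2-TZVP and 61.9 kcal/mol at ωB97M-V/def2-TZVP.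

Now the ends of the path. The geometry's own level yields a 37.8 kcal/mol reaction energy in electronic energy between the minima at the two ends of the path at B3LYP-D3(BJ)/def2-SVP in the gas phase. Next comes a 35.6 kcal/mol reaction energy in electronic energy between the minima at the two ends of the path at M06-2X/def2-TZVP//B3LYP-D3(BJ)/def2-SVP in the gas phase. The third value is a 38.7 kcal/mol reaction energy in electronic energy between the minima at the two ends of the path at ωB97M-V/def2-TZVP//B3LYP-D3(BJ)/def2-SVP in the gas phase.

That leaves the shifts of the climb, in the same order of levels. For the second level, set against B3LYP-D3(BJ)/def2-SVP, M06-2X/def2-TZVP//B3LYP-D3(BJ)/def2-SVP raises the barrier, counted from the minimum at the reactant end of the path, by 5.1 kcal/mol, both in electronic energy in the gas phase. For the third, set against B3LYP-D3(BJ)/def2-SVP, ωB97M-V/def2-TZVP//B3LYP-D3(BJ)/def2-SVP raises the barrier, counted from the minimum at the reactant end of the path, by 8.4 kcal/mol, both in electronic energy in the gas phase.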